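What is the barrier of the step `C[C:8](=[O:7])/[CH:5]=[CH:4]\[O:6][C:3](=O)C1OCCO1>>C/[C:8]([O:7][C:3](=O)C1OCCO1)=[CH:5]/[CH:4]=[O:6]`, and which numbers can be quoted for it?

O7-C3 has to form and O6-C3 has to break. C3 is the acyl carbon: it keeps its own carbonyl oxygen and the ring with two oxygens, and it changes its partner from O6, on C4, to O7, on C8. The chain between the two oxygens reorganises in the same step. C8-C5 rises to a double bond and C4-O6 rises to a double bond, while O7-C8 drops to a single bond and C5-C4 drops to a single bond. The ketone oxygen O7 of the reactant thus becomes an ester oxygen, and its enol oxygen O6 becomes an aldehyde oxygen. The step drawn here, read from left to right, is a 1,5-shift of an acyl group between the two oxygens of an enol ester of a 1,3-dicarbonyl compound.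

How high is the saddle point between these two structures? How far does that height depend on the kind of energy and on the level of theory? How far does the medium move it? And how do the two ends of the path compare?

For the answer, unless something else is named, an energy here is an electronic energy at ωB97M-V/def2-TZVP on geometries from B3LYP-D3(BJ)/def2-SVP in the gas phase, and a barrier is counted from the reactant at its lowest located minimum. The calculation finds a barrier of 16.8 kcal/mol in electronic energy above the reactant at its lowest located minimum at ωB97M-V/def2-TZVP//B3LYP-D3(BJ)/def2-SVP in the gas phase.

The kinds of energy can now be taken in turn for the same saddle point. Next in the sequence stands a barrier of 15.9 kcal/mol in electronic energy with zero-point energy above the reactant at its lowest located minimum at ωB97M-V/def2-TZVP//B3LYP-D3(BJ)/def2-SVP in the gas phase. The following kind gives a barrier of 15.5 kcal/mol in enthalpy above the reactant at its lowest located minimum at ωB97M-V/def2-TZVP//B3LYP-D3(BJ)/def2-SVP in the gas phase.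

The quantity that enters the rate constant of transition-state theory is the difference between the transition state and the reactant with thermal and entropic terms included. Treating the vibrations harmonically gives a barrier of 17.0 kcal/mol in free energy (harmonic, 1 atm) above the reactant at its lowest located minimum at ωB97M-V/def2-TZVP//B3LYP-D3(BJ)/def2-SVP in the gas phase. The treatment of the low modes brings a barrier of 16.7 kcal/mol in free energy (low modes after Grimme, 1 atm) above the reactant at its lowest located minimum at ωB97M-V/def2-TZVP//B3LYP-D3(BJ)/def2-SVP in the gas phase. The standard state comes last: the harmonic treatment gives a barrier of 17.0 kcal/mol in free energy (harmonic, 1 M) above the reactant at its lowest located minimum at ωB97M-V/def2-TZVP//B3LYP-D3(BJ)/def2-SVP in the gas phase, and the treatment of the low modes gives a barrier of 16.7 kcal/mol in free energy (low modes after Grimme, 1 M) above the reactant at its lowest located minimum at ωB97M-V/def2-TZVP//B3LYP-D3(BJ)/def2-SVP in the gas phase.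

What do other levels give for the same structures? On the geometries optimised at B3LYP-D3(BJ)/def2-SVP, the saddle point's and those of the minima on both sides, the barrier in electronic energy above the reactant at its lowest located minimum in the gas phase comes to 16.0 kcal/mol at B3LYP-D3(BJ)/def2-SVP, 16.0 kcal/mol at B3LYP-D3(BJ)/def2-TZVP, 15.2 kcal/mol at PBE0-D3(BJ)/def2-TZVP, 18.3 kcal/mol at ωB97X-D/6-311+G(d,p) and 16.8 kcal/mol at ωB97M-V/def2-TZVP. Three comparisons with the level of the geometry come next. First, set against B3LYP-D3(BJ)/def2-SVP, B3LYP-D3(BJ)/def2-TZVP//B3LYP-D3(BJ)/def2-SVP moves the barrier, counted from the reactant at its lowest located minimum, by 0.0 kcal/mol, which counts as about the same, both in electronic energy in the gas phase. Second, set against B3LYP-D3(BJ)/def2-SVP, PBE0-D3(BJ)/def2-TZVP//B3LYP-D3(BJ)/def2-SVP moves the barrier, counted from the reactant at its lowest located minimum, by 0.8 kcal/mol, which counts as about the same, both in electronic energy in the gas phase. Third, set against B3LYP-D3(BJ)/def2-SVP, ωB97X-D/6-311+G(d,p)//B3LYP-D3(BJ)/def2-SVP raises the barrier, counted from the reactant at its lowest located minimum, by 2.3 kcal/mol, both in electronic energy in the gas phase.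

The medium remains, with two continuum models for each of two solvents. For the first solvent, going from the gas phase to a conductor-like polarizable continuum model of toluene at B3LYP-D3(BJ)/def2-SVP, in electronic energy, lowers the barrier, counted from the reactant at its lowest located minimum, by 1.2 kcal/mol. With its second model, going from the gas phase to the SMD (solvation model based on density) continuum model of toluene at B3LYP-D3(BJ)/def2-SVP, in electronic energy, lowers the barrier, counted from the reactant at its lowest located minimum, by 1.4 kcal/mol. For the other solvent, going from the gas phase to a conductor-like polarizable continuum model of acetonitrile at B3LYP-D3(BJ)/def2-SVP, in electronic energy, lowers the barrier, counted from the reactant at its lowest located minimum, by 2.2 kcal/mol. With its second model, going from the gas phase to the SMD (solvation model based on density) continuum model of acetonitrile at B3LYP-D3(BJ)/def2-SVP, in electronic energy, lowers the barrier, counted from the reactant at its lowest located minimum, by 2.7 kcal/mol.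

Where does the step lead? The step shows a reaction energy in electronic energy between the minima at the two ends of the path at B3LYP-D3(BJ)/def2-SVP in the gas phase that comes to -0.5 kcal/mol. The path ends with a reaction energy in electronic energy between the minima at the two ends of the path at ωB97M-V/def2-TZVP//B3LYP-D3(BJ)/def2-SVP in the gas phase that comes to 0.3 kcal/mol.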